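What happens to the atoms in this step, and what does the calculation give for its barrier?

The groups on and next to the reacting atoms can be read from the drawing: `N[C:3](=O)[CH:2](N)/[C:5](N)=[N:4]\O>>N[C:3](=O)[N:4](O)/[C:5](N)=[CH:2]/N`.

Sorted by what happens to the bonds, this step stands with steps that start from one molecule, from a public data set, recomputed at one level, in which likewise a carbon-nitrogen bond forms, a carbon-carbon bond breaks, a carbon-carbon single bond becomes a double bond and a carbon-nitrogen double bond becomes a single bond. The sorting looks at the changing bonds and at which of them share an atom, at nothing beyond in the molecule; the members hold up to 10 non-hydrogen atoms.

C3 is the carbonyl carbon of a primary amide group: it bears the carbonyl oxygen and an amino group, and its remaining bond goes to C2. C2 is a saturated carbon with one hydrogen and an amino group, and it joins C3 to C5. C5 carries an amino group too and a double bond to N4, and N4 bears a hydroxyl group. C3 and N4 are the two ends of the chain of reacting atoms, with no bond between them.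

In the same step C2-C3 breaks and C3-N4 forms. C2-C5 rises to a double bond and C5-N4 drops to a single bond. At the saddle point the reacting atoms C2, C3, N4 and C5 form a ring of four atoms. New in the product is a urea unit, with C3 bonded to N4 in place of C2; N4 now bears C3, C5 and the hydroxyl group, and the double bond C2-C5 makes an alkene with one amino group on each carbon.

In this class one molecule passes through the saddle point; level, geometries and harmonic frequencies: B3LYP-D3(BJ)/def2-SVP, gas phase; both barriers count from the minimum at the reactant end of the path. The energy that vibrations keep at absolute zero, the zero-point energy, differs between starting point and saddle point: that difference is added to the electronic barrier. A correction of -3.1 kcal/mol leads from this step's barrier of 75.5 kcal/mol in electronic energy to 72.4 kcal/mol with zero-point energy. Among 281 steps of this class the correction runs from -3.2 kcal/mol to -1.4 kcal/mol in four cases of five, with -2.1 kcal/mol as its median; the step told here lies inside that range. To estimate a further step of this class, take 2.1 kcal/mol off its electronic barrier and expect to be within 1.1 kcal/mol, as for at least four in five counted steps. What the median correction gives here, 73.4 kcal/mol, misses the computed 72.4 kcal/mol by 1.0 kcal/mol: inside the margin.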